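We begin with the ring of six atoms in which the bonds change, and we put the step on the board: `C[C:9](C)(/[CH:6]=[CH:1]/c1ccco1)[O:5][C:2]#[N:4]>>C[C:9](C)=[CH:6][C@@H:1](c1ccco1)[N:4]=[C:2]=[O:5]`. Let us walk around that ring: C1, C6, C9, O5, C2, N4, and back to C1. In the reactant, C9 carries two methyl groups and O5, C6 and C1 share a double bond, and C1 bears the furan ring. O5 holds the cyano group, whose carbon is C2 and whose nitrogen is N4. Now compare the right-hand side. N4-C1 forms and O5-C9 breaks, and those are the two bonds that appear and vanish. Around them the rest of the ring rearranges: C2-O5 rises to a double bond, C9-C6 rises to a double bond, C6-C1 drops to a single bond, and N4-C2 drops to a double bond. The furan ring and the two methyl groups stand outside the ring of six.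

The step drawn here, read from left to right, is a [3,3]-sigmatropic rearrangement of an allylic cyanate or thiocyanate to an isocyanate or isothiocyanate.

What is open for us is a matter of definition as well as of chemistry. How high is this saddle point? And when we say "the barrier", which number do we mean, given that one saddle point can be quoted in several ways? We need a convention on the board: unless something else is named, an energy here is an electronic energy at ωB97M-V/def2-TZVP on geometries from B3LYP-D3(BJ)/def2-SVP in the gas phase and a barrier is counted from the reactant at its lowest located minimum. On that convention, the calculation arrives at a 14.6 kcal/mol barrier in electronic energy above the reactant at its lowest located minimum at ωB97M-V/def2-TZVP//B3LYP-D3(BJ)/def2-SVP in the gas phase.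

What happens to that number when we keep the geometries and swap the method that supplies the energy? Laying the levels out in one line, the barrier in electronic energy above the reactant at its lowest located minimum in the gas phase, always with the saddle point and the minima on both sides as optimised at B3LYP-D3(BJ)/def2-SVP, comes to 8.0 kcal/mol at B3LYP-D3(BJ)/def2-SVP, 18.6 kcal/mol at M06-2X/6-31G(d), 12.6 kcal/mol at ωB97X-D/6-311+G(d,p), 15.5 kcal/mol at ωB97X-D/def2-SVP and 14.6 kcal/mol at ωB97M-V/def2-TZVP. Let us now take each shift against the level that supplied the geometries. From B3LYP-D3(BJ)/def2-SVP to M06-2X/6-31G(d)//B3LYP-D3(BJ)/def2-SVP the barrier, counted from the reactant at its lowest located minimum, rises by 10.6 kcal/mol; both barriers are in electronic energy in the gas phase. Next on the board, from B3LYP-D3(BJ)/def2-SVP to ωB97X-D/6-311+G(d,p)//B3LYP-D3(BJ)/def2-SVP the barrier, counted from the reactant at its lowest located minimum, rises by 4.6 kcal/mol; both barriers are in electronic energy in the gas phase. And for the smaller basis, from B3LYP-D3(BJ)/def2-SVP to ωB97X-D/def2-SVP//B3LYP-D3(BJ)/def2-SVP the barrier, counted from the reactant at its lowest located minimum, rises by 7.5 kcal/mol; both barriers are in electronic energy in the gas phase.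

Where does the step lead? The isocyanate `CC(C)=C[C@H](N=C=O)c1ccco1` stands at the far end of the path.

The path shows a reaction energy that comes to -20.6 kcal/mol in electronic energy between the minima at the two ends of the path at B3LYP-D3(BJ)/def2-SVP in the gas phase.

It also shows a reaction energy that comes to -17.8 kcal/mol in electronic energy between the minima at the two ends of the path at ωB97M-V/def2-TZVP//B3LYP-D3(BJ)/def2-SVP in the gas phase.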